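Start with the drawing: `COC(=O)CC/[C:1]([CH2:3]CC(=O)OC)=[O+:9]/[O-:2]>>COC(=O)CC/[C:1](=[CH:3]\CC(=O)OC)[O:9][OH:2]`. On the left, C1 carries O9, and O9 carries O2, with a formal plus charge on O9 and a formal minus charge on O2. Next to C1 stands C3, a methylene carbon that holds H3 and is joined through another methylene to an ester group. The other arm on C1 is a two-carbon chain ending in a second ester group. On the right, the former H3 sits on O2 and C3 keeps its arm. The H3-O2 bond forms and the H3-C3 bond breaks. C3-C1 rises to a double bond, and C1-O9 drops to a single bond.

As drawn, from left to right, this step is a 1,4-shift of a hydrogen from the syn alkyl group of a carbonyl oxide to its end oxygen.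

When I read a barrier, I want to know what stands behind the figure. How high is the climb for H3 on its way from C3 to O2? From which point on the path is that climb counted? Does the figure stay put when the same structures go to another level?

For the energies, the level is ωB97M-V/def2-TZVP//B3LYP-D3(BJ)/def2-SVP in the gas phase and the energies are given in electronic energy, unless something else is named; a barrier is counted from the reactant at its lowest located minimum. The hydrogen shift then comes out with a barrier in electronic energy above the reactant at its lowest located minimum at ωB97M-V/def2-TZVP//B3LYP-D3(BJ)/def2-SVP in the gas phase that comes to 16.7 kcal/mol.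

The path also has a minimum at its reactant end, and that is a starting point of its own. Counted from there, the saddle point stands at a barrier in electronic energy above the minimum at the reactant end of the path at ωB97M-V/def2-TZVP//B3LYP-D3(BJ)/def2-SVP in the gas phase that comes to 16.1 kcal/mol.

Now leave the structures alone and change the level. In the calculation, the barrier in electronic energy above the reactant at its lowest located minimum in the gas phase, always with the saddle point and the minima on both sides as optimised at B3LYP-D3(BJ)/def2-SVP, comes to 16.3 kcal/mol at B3LYP-D3(BJ)/def2-SVP, 17.7 kcal/mol at B3LYP-D3(BJ)/def2-TZVP, 14.9 kcal/mol at PBE0-D3(BJ)/def2-SVP, 15.5 kcal/mol at PBE0-D3(BJ)/def2-TZVP and 16.7 kcal/mol at ωB97M-V/def2-TZVP.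

How far does each one stand from the level that produced the geometries? Going from B3LYP-D3(BJ)/def2-SVP to B3LYP-D3(BJ)/def2-TZVP//B3LYP-D3(BJ)/def2-SVP, in electronic energy in the gas phase, raises the barrier, counted from the reactant at its lowest located minimum, by 1.4 kcal/mol. In the same way, going from B3LYP-D3(BJ)/def2-SVP to PBE0-D3(BJ)/def2-SVP//B3LYP-D3(BJ)/def2-SVP, in electronic energy in the gas phase, lowers the barrier, counted from the reactant at its lowest located minimum, by 1.4 kcal/mol. Likewise, going from B3LYP-D3(BJ)/def2-SVP to PBE0-D3(BJ)/def2-TZVP//B3LYP-D3(BJ)/def2-SVP, in electronic energy in the gas phase, moves the barrier, counted from the reactant at its lowest located minimum, by 0.8 kcal/mol, which counts as about the same.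

What remains is where the step leads: the former H3 on O2, and a double bond between C1 and C3.

The step shows a -15.9 kcal/mol reaction energy in electronic energy between the minima at the two ends of the path at B3LYP-D3(BJ)/def2-SVP in the gas phase.

The path ends with a -17.0 kcal/mol reaction energy in electronic energy between the minima at the two ends of the path at ωB97M-V/def2-TZVP//B3LYP-D3(BJ)/def2-SVP in the gas phase.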